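In `O=c1o[cH:2][cH:9][cH:1][c:3]1C(F)(F)F.C[C:8]#[C:6]Br>>C[C:8]1=[C:6](Br)[C@@H:2]2OC(=O)[C@@:3]1(C(F)(F)F)[CH:1]=[CH:9]2` two bonds have to be made, C3-C8 and C2-C6, and none has to be broken outright. As drawn, from left to right, this step is a Diels-Alder reaction of a 2-pyrone with an alkyne.

Which atoms of the two molecules carry these bonds? The pyrone is a six-membered ring of the carbonyl carbon, the ring oxygen and the four carbons C2, C9, C1 and C3. C2 bears a hydrogen and is bonded to the ring oxygen. C3 bears the trifluoromethyl group and is bonded to the carbonyl carbon. C9 and C1 each bear a hydrogen. The alkyne has three carbons: C6 bears the bromine, and C8 bears the methyl group.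

Which end of the alkyne meets which end of the pyrone? C8 bonds to C3 and C6 bonds to C2. So the methyl-bearing end meets the carbon with the trifluoromethyl group, and the bromine-bearing end meets the carbon beside the ring oxygen.

What becomes of the bonds already present? Written with alternating bonds, the pyrone has C3-C1 and C9-C2 as double bonds, with C1-C9 as a single bond between them. C3-C1 drops to a single bond, C9-C2 drops to a single bond, and C1-C9 rises to a double bond. The triple bond C8-C6 drops to a double bond.

What is new in the product? A six-membered carbon ring, C3, C8, C6, C2, C9, C1, now stands, spanned from C3 to C2 by the ester bridge. C3 is a quaternary carbon bearing the trifluoromethyl group, and C2 bears its hydrogen and the ring oxygen.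

On geometries from B3LYP-D3(BJ)/def2-SVP throughout: electronic energies in the gas phase, with barriers from the separated molecules. 28.8 kcal/mol at B3LYP/def2-SVP, 18.3 kcal/mol at B3LYP-D3(BJ)/def2-SVP: this step's barrier moves by -10.5 kcal/mol between the two. In its class, 163 steps computed alike, the same change comes to -9.9 kcal/mol in the median and to between -11.0 kcal/mol and -8.7 kcal/mol in eight of ten: this step lies inside that span. What to allow for on a next step of this class computed alike: 1.2 kcal/mol around the barrier at B3LYP/def2-SVP with the class's median added, as in eight of ten or more of these steps. For this step too the sum came within the allowance: 18.9 kcal/mol, 0.6 kcal/mol from its barrier at B3LYP-D3(BJ)/def2-SVP; without the median added the miss is 10.5 kcal/mol; this step is itself among the 163 steps counted.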